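Take the step `C[S@@:6](=[O:1])[CH2:3][CH2:9]C(=O)C(F)(F)F>>C[S:6][OH:1].O=C(C(F)(F)F)[CH:9]=[CH2:3]`, and you can name the bonds at once: H9-O1 has to be made, while H9-C9 and C3-S6 have to be broken. As drawn, from left to right, this step is a sulfoxide syn elimination. What stands on the left? One molecule, `C[S@@:6](=[O:1])[CH2:3][CH2:9]C(=O)C(F)(F)F`. Its S6 carries a methyl group, C3, and O1 through a bond drawn double, and the configuration at S6 is drawn as defined. C3 is a methylene carbon joined to S6 and to C9. C9 carries H9 and one further hydrogen, and its remaining bond goes to a ketone carbonyl carbon that bears a trifluoromethyl group. And what stands on the right? Two molecules. One is `C[S:6][OH:1]`, methanesulfenic acid: here S6 has just the methyl group and O1 as neighbours, the sulfur-oxygen bond is drawn single, and O1 carries the former H9. The other is the enone `[CH2:3]=[CH:9]C(=O)C(F)(F)F`. Where has the carbon chain changed? C9-C3 rises to a double bond, which leaves C3 as a methylene end and C9 with one hydrogen beside the ketone carbonyl carbon. One set of geometries, optimised at B3LYP-D3(BJ)/def2-SVP, serves both levels; electronic energies in the gas phase are used throughout; by reaction energy is meant the difference between the separate, relaxed molecules of the two sides. This step's reaction energy is 6.3 kcal/mol at B3LYP/def2-SVP and 13.8 kcal/mol at B3LYP-D3(BJ)/def2-SVP; the shift is +7.5 kcal/mol. Over 87 counted steps of this class, shifts run from +6.2 kcal/mol to +11.4 kcal/mol in eight cases of ten, with a median of +7.5 kcal/mol; this step is among those counted and lies inside that span. Given a further step of the class, the reaction energy at B3LYP-D3(BJ)/def2-SVP is estimated as the one at B3LYP/def2-SVP plus 7.5 kcal/mol, with a margin of 3.9 kcal/mol, that span's farthest reach from its median; the margin is on the shift between the two levels alone, not on how accurate either level is. Worked on this step, 6.3 kcal/mol plus 7.5 kcal/mol makes 13.8 kcal/mol: the value at B3LYP-D3(BJ)/def2-SVP, to the tenth.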